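Can you walk me along the path from these two molecules to the ring, and tell me how high the barrier is?

Let's start at the reactant end, where the two partners stand as drawn, and write the whole reaction down: `C[N-:2][N+:9]#[C:8]c1ccc(F)cc1.C[C:1]#[C:6]CO>>C[n:2]1[n:9][c:8](-c2ccc(F)cc2)[c:1](C)[c:6]1CO`. As drawn, from left to right, this step is a 1,3-dipolar cycloaddition of a nitrile imine to an alkyne.

Take the left-hand partner, `C[N-:2][N+:9]#[C:8]c1ccc(F)cc1`, atom by atom. N2 carries a methyl group and the formal negative charge. N9 carries the formal positive charge and is joined to N2 by a single bond and to C8 by a triple bond. C8 carries the fluorophenyl ring. The other partner, `C[C:1]#[C:6]CO`, is a small alkyne: C1 and C6 share the triple bond, C1 carries a methyl group and C6 a hydroxymethyl group.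

Now read the right-hand side, `C[n:2]1[n:9][c:8](-c2ccc(F)cc2)[c:1](C)[c:6]1CO`. It holds a five-membered ring with two nitrogen atoms bonded to each other, and the formal charges are gone. Two bonds form, C8-C1 and N2-C6. The drawing joins C8 to the carbon with the methyl group and N2 to the carbon with the hydroxymethyl group. In the ring, C8 keeps the fluorophenyl ring, N2 keeps its methyl group, and N9 carries no substituent.

Two conventions will help you read what comes. Unless something else is named, barriers are counted from the complex of the two partners and given in electronic energy, in the gas phase, at B3LYP-D3(BJ)/def2-SVP. By bond order is meant the Wiberg bond order in the IAO basis.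

Look at the atom pairs C8 and C1, and N2 and C6, where the new bonds will stand: 1% into the stretch of the path in which the bonds change, the electronic energy at B3LYP-D3(BJ)/def2-SVP in the gas phase stands at 12.0 kcal/mol above the complex of the two partners; C8-C1 is 2.60 Å long (bond order 0.07), N2-C6 is 2.66 Å long (0.06).

Where does the transition state lie? 21% of the stretch of the path in which the bonds change lies before the transition state.

How high is the path at that point? The calculation gives a barrier of 15.6 kcal/mol above the complex of the two partners, in electronic energy at B3LYP-D3(BJ)/def2-SVP in the gas phase. Beside it stands a barrier of 16.2 kcal/mol above the complex of the two partners, in electronic energy at ωB97M-V/def2-TZVP//B3LYP-D3(BJ)/def2-SVP in the gas phase.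

How far have the two forming bonds come there, counted by bond order? The two forming bonds have made 17% of their change in bond order at the transition state, on average: by that measure (under 40% early, over 60% late) it is early; where it lies on the way, in per cent of the stretch, is another measure. The path runs in one stage.

Now come back to C8-C1 and N2-C6, the two bonds of the new ring: 98% into the stretch of the path in which the bonds change, the electronic energy at B3LYP-D3(BJ)/def2-SVP in the gas phase stands at 76.1 kcal/mol below the complex of the two partners; C8-C1 is 1.46 Å long (bond order 1.22), N2-C6 is 1.42 Å long (1.16). In the calculation, at 98% of that stretch the path is not yet at its end: the energy there lies 19.3 kcal/mol above the minimum at the product end of the path. The computed step has a reaction energy that comes to -95.4 kcal/mol between the minima at the two ends of the path, in electronic energy at B3LYP-D3(BJ)/def2-SVP in the gas phase.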